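Here is your step: `[N-:4]=[N+:1]=[O:7].CCC[CH:9]=[CH2:8]>>CCC[C@H:9]1[N:4]=[N:1][O:7][CH2:8]1`. What sits on the reacting atoms? On the alkene, C9 carries a propyl chain and one hydrogen, and C8 is a methylene end with two hydrogens. The other molecule, nitrous oxide, is a chain of three atoms: N4 with a formal negative charge, then N1 with a formal positive charge, then O7. As drawn, from left to right, this step is a 1,3-dipolar cycloaddition of nitrous oxide to an alkene. And what do you get on the product side? One neutral molecule, a five-membered ring of C8, C9, N4, N1 and O7 with the propyl chain on it. Which bonds are new? O7-C8 forms and N4-C9 forms. Which bonds are gone? O7-N1 drops to a single bond, and C8-C9 drops to a single bond. What does C9 hold in the product? The propyl chain, one hydrogen, C8 and N4, and as drawn it is a stereocentre.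

One set of geometries, optimised at B3LYP-D3(BJ)/def2-SVP, serves both levels; all energies are electronic energies in the gas phase; reaction energies are differences between the separate, relaxed molecules of the two sides. The reaction energy of this step is -4.8 kcal/mol at B3LYP/def2-SVP, -8.3 kcal/mol at B3LYP-D3(BJ)/def2-SVP: the reaction energy shifts by -3.5 kcal/mol. In this class, with 284 steps counted, the shift has a median of -5.0 kcal/mol, eight of ten from -6.1 kcal/mol to -4.0 kcal/mol; among those counted, this step lies over that span. For a further step in this class, the class's rule gives that step's reaction energy at B3LYP-D3(BJ)/def2-SVP as the one at B3LYP/def2-SVP less 5.0 kcal/mol, usually to within 1.1 kcal/mol (how far that span reaches from its median); that margin is on the change of level alone. On this step: -4.8 kcal/mol less 5.0 kcal/mol gives -9.8 kcal/mol; the calculation at B3LYP-D3(BJ)/def2-SVP has -8.3 kcal/mol, a gap of 1.5 kcal/mol, outside the margin; without the median shift the two values lie 3.5 kcal/mol apart.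

How often such an estimate holds was counted on some computed cases of the class; for further cases it may hold less often.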